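In `CO[C:6]([O:7][CH2:9][C:5](Oc1ccccc1)=[CH2:2])=[S:3]>>CO[C:6](=[O:7])[S:3][CH2:2][C:5](Oc1ccccc1)=[CH2:9]`, a methoxy group sits on C6 and a phenoxy group sits on C5, and both of these carbons are reacting atoms.

The step drawn here, read from left to right, is a [3,3] rearrangement of an O-allylic thiono compound to the S-allylic thiolo compound, drawn as one step.

What is the molecule on the left? C6 is a thiocarbonyl carbon: it carries the methoxy group, a double bond to S3 and a single bond to O7. O7 is joined to the methylene carbon C9, and C9 is joined to C5. C5 carries the phenoxy group and a double bond to the methylene end C2.

What is the molecule on the right? It is an isomer of the one on the left. C6 is a carbonyl carbon here, with a double bond to O7 and a single bond to S3. S3 is joined to the methylene carbon C2, and C2 is joined to C5. C5 has its double bond to the methylene end C9.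

Which bonds are new and which are gone? S3-C2 is the new bond on the product side: it joins the sulfur to a carbon that has no bond to sulfur on the left. O7-C9 breaks, and C9 has no bond to oxygen on the right.

What becomes of the double bonds? S3-C6 drops to a single bond, and C6-O7 rises to a double bond. C5-C2 drops to a single bond, and C9-C5 rises to a double bond.

What sits on the carbons of this chain? C2 and C9 each carry two hydrogens on both sides of the arrow, and C5 carries none.

A reaction energy is the difference between the reactant and the product, each at its lowest located minimum; both levels are run on one set of geometries, from B3LYP-D3(BJ)/def2-SVP; the comparison is of electronic energies in the gas phase.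

This step's reaction energy reads -15.0 kcal/mol at B3LYP-D3(BJ)/def2-SVP and -18.3 kcal/mol at B3LYP-D3(BJ)/def2-TZVP, a shift of -3.3 kcal/mol.

Over 367 counted steps of this class, the same change of level shifts the reaction energy by -2.3 kcal/mol in the median, by -2.7 kcal/mol to -1.8 kcal/mol in eight of ten; this step, one of those counted, lies under that span.

For a further step in this class, its reaction energy at B3LYP-D3(BJ)/def2-SVP less 2.3 kcal/mol stands for the one at B3LYP-D3(BJ)/def2-TZVP, usually to within 0.5 kcal/mol, that span's farthest reach from its median; the margin tells how well the one level can stand in for the other in this class, not how accurate either is.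

On this step: -15.0 kcal/mol less 2.3 kcal/mol gives -17.3 kcal/mol, against -18.3 kcal/mol at B3LYP-D3(BJ)/def2-TZVP, a gap of 1.0 kcal/mol, outside the margin; the rule aside, 3.3 kcal/mol separates the value at B3LYP-D3(BJ)/def2-SVP from the value at B3LYP-D3(BJ)/def2-TZVP.

How often such an estimate holds was counted on some computed cases of the class; for further cases it may hold less often.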